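Which bonds have to be made and broken here, label by label? You can read them off the reaction as drawn: `O=C(C(F)(F)F)[C:8]#[N+:4][S-:6].c1coc([C:7]#[N:3])n1>>O=C(C(F)(F)F)[c:8]1[n:4][s:6][c:7](-c2ncco2)[n:3]1`. As drawn, from left to right, this step is a 1,3-dipolar cycloaddition of a nitrile sulfide to a nitrile.

Start with the left-hand molecule, `O=C([C:8]#[N+:4][S-:6])C(F)(F)F`. Its reacting atoms form a chain of three: C8, N4 and S6. C8 is joined to N4 by a triple bond, and N4 is joined to S6 by a single bond. N4 carries a formal plus charge and S6 a formal minus charge. What else sits on this chain? C8 has one further neighbour, the carbonyl carbon of a trifluoroacetyl group, and S6 has no further neighbour at all.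

Now look at the partner, `[N:3]#[C:7]c1ncco1`. Its two reacting atoms are C7 and N3, the carbon and the nitrogen of a cyano group, joined by a triple bond. C7 stands on the ring carbon between the oxygen and the nitrogen of an oxazole ring, a five-membered ring whose own bonds appear nowhere among the bonds that change.

So what do you have to make? Two bonds form. C8-N3 forms between the carbon end of the chain and the cyano nitrogen. S6-C7 forms between the sulfur end of the chain and the cyano carbon. No bond breaks in this step as drawn. And the two triple bonds? C8-N4 and N3-C7 are triple on the left and ring bonds on the right.

What is new in `O=C([c:8]1[n:4][s:6][c:7](-c2ncco2)[n:3]1)C(F)(F)F` is a five-membered ring of C8, N4, S6, C7 and N3. In it, C8 bears the trifluoroacetyl group and C7 bears the oxazole ring.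

Counted from the separated molecules: electronic energies, gas phase, geometries from B3LYP-D3(BJ)/def2-SVP throughout. From B3LYP-D3(BJ)/def2-SVP to ωB97M-V/def2-TZVP this step's barrier goes from 2.6 kcal/mol to 5.6 kcal/mol: by +3.0 kcal/mol. The class's own record, 30 steps computed alike: a median move of +3.6 kcal/mol, eight of ten from +2.7 kcal/mol to +4.2 kcal/mol: this step lies inside that span. For a next step of this class computed alike: add the class's median to the barrier at B3LYP-D3(BJ)/def2-SVP and allow for 0.9 kcal/mol: in eight of ten or more of these steps the sum lay that near the barrier at ωB97M-V/def2-TZVP. For this step too the sum came within the allowance: 6.2 kcal/mol, 0.6 kcal/mol from its barrier at ωB97M-V/def2-TZVP; without the median added the miss is 3.0 kcal/mol; this step is itself among the 30 steps counted.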